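`C[C:7](C)=[S+:5][O-:3].C[C:2]#[C:1]c1cccc(Cl)c1`

Two methyl groups sit on C7, one methyl group sits on C2, and a phenyl ring with a chlorine at its meta position sits on C1: you can read all of that straight off the step as drawn, `C[C:7](C)=[S+:5][O-:3].C[C:2]#[C:1]c1cccc(Cl)c1>>C[C:7]1(C)[S:5][O:3][C:1](c2cccc(Cl)c2)=[C:2]1C`. What is C7 bonded to, apart from its methyl groups? It has a double bond to S5, and S5 has a single bond to O3, with a formal plus charge on the sulfur and a formal minus charge on the oxygen. So the left-hand molecule offers you a chain of three atoms, C7, S5 and O3, and its two ends are a carbon and an oxygen. What does the other molecule offer? A triple bond between C1 and C2, with a different group on each of those carbons. Now, which end goes where? The product tells you. C7, with both its methyl groups, is bonded to C2, which keeps its methyl group, and O3 is bonded to C1, which keeps the aryl ring. That makes two new bonds in the same step, C7-C2 and O3-C1. And what happens to the bonds already there? C7-S5 drops to a single bond, and C2-C1 goes from a triple bond to a double bond. S5-O3 is drawn single on both sides, and the formal charges are gone from the product. Follow the atoms round the product and you count a five-membered ring: C7, S5, O3, C1, C2, and back to C7. The sulfur is bonded to C7 and O3 and to nothing else, and the one double bond of the ring joins C1 and C2. At the saddle point the reacting atoms form a ring of five atoms. How high is that saddle point?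

No structure was relaxed in a solvent: each number there rests on single points at the gas-phase geometries and is set against the gas phase; energies are electronic, at B3LYP-D3(BJ)/def2-SVP, the barrier counted from the complex of the two partners; 0.5 kcal/mol or less counts as about the same. For this step the calculation finds a barrier of 26.7 kcal/mol in the gas phase. In the conductor-like model acetonitrile raises the barrier by 0.8 kcal/mol and toluene raises it by 0.5 kcal/mol: the second counts as about the same as in the gas phase. In SMD acetonitrile raises the barrier by 0.4 kcal/mol and toluene raises it by 0.2 kcal/mol: both count as about the same as in the gas phase. For each solvent the two continuum models, the conductor-like one and SMD, give barriers within 0.5 kcal/mol of each other. By charge is meant the IAO charge. The labelled atoms are the carbon C7, the sulfur S5, the oxygen O3 and the two alkyne carbons C1 and C2; at them C7-C2 and O3-C1 form, C7-S5 drops to a single bond, C2-C1 goes from a triple bond to a double bond, and S5-O3 is drawn single on both sides. Signs aside, the labelled atoms bear 0.36 e less charge at the transition state than at the reactant end of the path. Of every 100 steps computed alike whose labelled atoms bear over 0.10 e less charge, signs aside, at the transition state, acetonitrile in the conductor-like model lowers the barrier in 31, leaves it about the same in 35 and raises it in 34: this step is one of the 34 with the higher barrier; in SMD acetonitrile leaves this step's barrier about the same.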